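`C[C:3]1=[N+:5]([O-:6])CCC1.C/[CH:4]=[CH:2]/[N+](=O)[O-]>>C[C@@:3]12CCC[N:5]1[O:6][C@@H:4](C)[C@@H:2]2[N+](=O)[O-]`

`C[C:3]1=[N+:5]([O-:6])CCC1.C/[CH:4]=[CH:2]/C=O>>C[C@:3]12CCC[N:5]1[O:6][C@H:4](C)[C@H:2]2C=O`

Taken from left to right as drawn, each of the two reactions is a 1,3-dipolar cycloaddition of a nitrone to an alkene.

The nitro member and the formyl member start from the same nitrone, a five-membered ring with a methyl group on the ring carbon of its double bond. In it C3 is double-bonded to N5, and N5 carries O6, with a formal plus charge on N5 and a formal minus charge on O6. The partner on the left-hand side is an alkene: C4 bears a methyl group and is double-bonded to C2, and C2 bears one further group. The right-hand side of each member is one molecule with two five-membered rings sharing a bond. That molecule has two bonds the left-hand side lacks: C3-C2 forms and O6-C4 forms. C3-N5 drops to a single bond, and C2-C4 drops to a single bond. N5 and O6 have lost their formal charges. The one group changed is the one on C2: a nitro group in the nitro member, a formyl group in the formyl member. On the left-hand side C2 is an atom of the double bond to C4. On the right-hand side C2 is a ring carbon bonded to C3 and C4, with N5 and O6 each two bonds away from it. On both sides the group stands directly on an atom whose bonds change.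

Gas phase and electronic energy are common to the four reaction energies; two reaction energies within 1.0 kcal/mol of each other are too close to call; otherwise the more negative one is named as the lower; right-hand side less left-hand side, taken between the separate, relaxed molecules of the two sides: that is either member's reaction energy; at neither level is a structure relaxed again: reactants and products stand as optimised at B3LYP-D3(BJ)/def2-SVP.

At B3LYP-D3(BJ)/def2-SVP the nitro member shows a reaction energy of -25.3 kcal/mol, the formyl member one of -20.5 kcal/mol; the nitro member's reaction energy is the lower of the two, by 4.8 kcal/mol.

At ωB97M-V/def2-TZVP, -30.8 kcal/mol is computed as the reaction energy of the nitro member, -26.1 kcal/mol as that of the formyl member: a difference of 4.7 kcal/mol, and the nitro member lies lower.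

Subtracting the nitro member's reaction energy from the formyl member's gives the energy of a formal exchange: the formyl member's reaction forwards, the nitro member's backwards.

The shifts from B3LYP-D3(BJ)/def2-SVP to ωB97M-V/def2-TZVP are -5.5 kcal/mol (the nitro member) and -5.6 kcal/mol (the formyl member); the difference was +4.8 kcal/mol and becomes +4.7 kcal/mol: a change of 0.1 kcal/mol.

The count for this class covers 534 pairs built from 643 reactions: by size, reaction energies shift by 3.7 kcal/mol in the median and differences change by 0.8 kcal/mol; eight in ten differences change by no more than 1.6 kcal/mol; a lower member can be named at B3LYP-D3(BJ)/def2-SVP in 385 pairs: at ωB97M-V/def2-TZVP the same member is lower in 341, the other in 1, and the call is too close in 43; the pairs counted for the class include this pair.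

On a further pair from this class, estimate the difference at ωB97M-V/def2-TZVP by the one at B3LYP-D3(BJ)/def2-SVP; eight times out of ten the two lie within 1.6 kcal/mol; in 341 of the 385 ranked pairs the lower member stays the same; a difference changes by 0.8 kcal/mol in the median, a reaction energy on its own shifts by 3.7 kcal/mol: at least twice as much; agreement between the two settings is counted; the accuracy of either level is a separate matter.

Carried over unchanged, this pair's difference would be off by 0.1 kcal/mol, within the 1.6 kcal/mol allowed; the ranking is the same both times: the nitro member lies lower at B3LYP-D3(BJ)/def2-SVP and at ωB97M-V/def2-TZVP.

How often such an estimate holds was counted on some computed cases of the class; for further cases it may hold less often.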